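In `O=Cc1ccc([C:8]2=[CH:10][C:6](=[O:5])[C:2](=[O:1])[O:7]2)cc1>>O=Cc1ccc([C:8]([CH:10]=[C:6]=[O:5])=[O:7])cc1.[C-:2]#[O+:1]`, the bonds that have to be broken are O7-C2 and C2-C6, and each bond that has to be made is a further bond between two atoms already joined. The step drawn here, read from left to right, is a loss of carbon monoxide from a furan-2,3-dione to an alpha-oxoketene. The reactant `O=Cc1ccc([C:8]2=[CH:10][C:6](=[O:5])[C:2](=[O:1])[O:7]2)cc1` contains a five-membered ring of C8, C10, C6, C2 and O7, with a double bond between C8 and C10. C8 bears a phenyl ring that carries a formyl group in the para position, and C10 bears one hydrogen. C6 carries O5 as a ketone carbonyl. C2 carries O1 as a second carbonyl and is bonded to the ring oxygen O7. C2 leaves with O1 as `[C-:2]#[O+:1]`, where C2-O1 is drawn as a triple bond, with a formal negative charge on C2 and a formal positive charge on O1. The ring is open in `[O:5]=[C:6]=[CH:10][C:8](=[O:7])c1ccc(C=O)cc1`, and O7 stays on C8, where O7-C8 rises to a double bond. This gives a new ketone carbonyl attached to the phenyl ring. C10-C8 drops to a single bond, and C6-C10 rises to a double bond. C6 now has two neighbours, C10 and O5, and stands between two double bonds as the central carbon of the ketene end. C8 has three neighbours: O7, C10 and the phenyl ring. Nothing was optimised in a solvent model: the gas-phase geometries are kept, and the energy in such a model is computed on them as they are; one level serves throughout, B3LYP-D3(BJ)/def2-SVP, and the energies are electronic; every barrier is taken from the reactant at its lowest located minimum. This step's barrier is 28.1 kcal/mol in the gas phase and 31.5 kcal/mol in a conductor-like polarizable continuum model of acetonitrile: a change of +3.4 kcal/mol. Across the 368 steps counted in this class, the median shift of the barrier is +3.1 kcal/mol; eight of ten lie between +1.8 kcal/mol and +3.7 kcal/mol; this step belongs to those counted and lies within that span. Where a further step of this class comes in, the class's rule gives that step's barrier in the conductor-like model of acetonitrile as the one in the gas phase plus 3.1 kcal/mol; the margin that goes with the estimate is 1.3 kcal/mol (so far does the span reach from its median); that margin is on the change of medium alone. This step's barrier by the rule is 28.1 kcal/mol plus 3.1 kcal/mol, which is 31.2 kcal/mol; in the conductor-like model of acetonitrile the calculation finds 31.5 kcal/mol, and that leaves 0.3 kcal/mol, inside the margin; the barrier in the gas phase, left as it is, lies 3.4 kcal/mol from the value computed in the conductor-like model of acetonitrile.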